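Let us start with what is drawn on the board. We have two ketenes, `O=[C:1]=[CH:2]F` and `O=[C:1]=[CH:2]Cl`, and each meets the same aldehyde, `CC(C)(C)[CH:8]=[O:7]`. The aldehyde carbon C8 carries a tert-butyl group and a hydrogen, and its oxygen is O7. The central carbon of the ketene is C1, and its terminal carbon C2 carries one hydrogen and the halogen: fluorine in the fluoro member, chlorine in the chloro member. That halogen is the one change between the two reactions. It sits directly on C2, one of the reacting atoms. Two bonds form, C2-C8 and C1-O7, and C1 stands next to the carbon that bears the halogen. Both members end in a four-membered ring, drawn as `CC(C)(C)[C@@H]1OC(=O)[C@H]1F` and `CC(C)(C)[C@@H]1OC(=O)[C@H]1Cl`.

Now we think about what someone could say from these drawings alone. The forecaster reasoned that a halogen on C2 would make C1 a stronger target for O7. It reasoned that fluorine would pull harder but would also push electron density back into the cumulated double bonds. The forecaster argued that this donation should blunt the electrophilicity of C1. The forecaster thought that fluorine would also sit uneasily on a carbon entering a four-membered ring, but this premise is probably mistaken, since fluorine generally favours its carbon turning from trigonal to tetrahedral, as C2 does here. The forecaster concluded that the chloro member would have the lower barrier, and it guessed a definite size for the gap to the fluoro member.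

What follows is electronic energy at ωB97M-V/def2-TZVP on geometries from B3LYP-D3(BJ)/def2-SVP in the gas phase wherever nothing else is named, with each barrier counted from the separated molecules. The blind forecast that the chloro member would have the lower barrier does not hold: the barrier in electronic energy above the separated molecules at ωB97M-V/def2-TZVP//B3LYP-D3(BJ)/def2-SVP in the gas phase for the chloro member, 15.9 kcal/mol, is higher than that for the fluoro member, 11.0 kcal/mol. On the size of the gap, the blind forecast of 2.0 kcal/mol for the gap by which the chloro member would lie below the other, both barriers taken in electronic energy above the separated molecules at ωB97M-V/def2-TZVP//B3LYP-D3(BJ)/def2-SVP in the gas phase, came out 6.9 kcal/mol too large. Between our two members, the barrier in electronic energy above the separated molecules at ωB97M-V/def2-TZVP//B3LYP-D3(BJ)/def2-SVP in the gas phase of the chloro member lies 4.9 kcal/mol above that of the fluoro member. We write one further pair of numbers beside these on the board. The barrier in electronic energy above the separated molecules at B3LYP-D3(BJ)/def2-SVP in the gas phase for the fluoro member, 7.2 kcal/mol, is lower than that for the chloro member, 11.7 kcal/mol.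

Now we go to the two transition states, and we take the reacting bonds one at a time. Bond orders are Wiberg bond orders in the IAO basis, at B3LYP-D3(BJ)/def2-SVP. The halogen stands on C2, and our eyes go to the bond that C2 is making with C8. In the calculation, C2-C8 at the transition state of the chloro member, 2.42 Å, is shorter than that bond at the transition state of the fluoro member, 2.46 Å. How far has that bond come in bond order? The share of its change in bond order that C2-C8 has made at the transition state of the fluoro member, 23%, and that at the transition state of the chloro member, 27%, are about the same.

Then we cross to the other end of the ketene, where O7 reaches C1. Across the two optimised structures, C1-O7 at the transition state of the fluoro member, 1.75 Å, is longer than that bond at the transition state of the chloro member, 1.69 Å. And how far has this bond come? The share of its change in bond order that C1-O7 has made at the transition state of the fluoro member, 40%, is smaller than that at the transition state of the chloro member, 47%.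

Stepping back, we ask where on the path the two saddle points sit. The transition state is early in both members. The end of the step belongs on the board too, and there we compare the separate molecules of the two sides. The reaction energy in electronic energy between the separate, relaxed molecules of the two sides at ωB97M-V/def2-TZVP//B3LYP-D3(BJ)/def2-SVP in the gas phase for the chloro member, -38.7 kcal/mol, is higher than that for the fluoro member, -45.4 kcal/mol.

How does the barrier go with the C1-O7 distance at the transition state in this pair?

In this pair the lower barrier in electronic energy above the separated molecules at ωB97M-V/def2-TZVP//B3LYP-D3(BJ)/def2-SVP in the gas phase goes with the longer C1-O7 distance at the transition state.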